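Notes to self, cycloaddition of `[CH2:5]=[CH:7]/[CH:3]=[CH:1]\C` with `[CH2:4]=[CH:8]C(=O)N(C)C`. The ring of reacting atoms at the saddle point has six members: C1, C3, C7, C5 from the diene, C8 and C4 from the acrylamide. Going round it: C1-C3, C3-C7, C7-C5, C5-C8, C8-C4, C4-C1. The labelled reaction is `C/[CH:1]=[CH:3]\[CH:7]=[CH2:5].CN(C)C(=O)[CH:8]=[CH2:4]>>CN(C)C(=O)[C@H:8]1[CH2:5][CH:7]=[CH:3][C@H:1](C)[CH2:4]1`.

What the drawings say. Two bonds form: C5-C8 is a new bond and C1-C4 is a new bond. C5-C7 drops to a single bond, C3-C1 drops to a single bond, C8-C4 drops to a single bond. C7-C3 rises to a double bond. C1 carries the methyl group, C8 carries the dimethylamide group, and both become stereocentres in the product `C[C@H]1C=CC[C@H](C(=O)N(C)C)C1`, a cyclohexene. The diene reacts in its s-cis form and the saddle point is the endo one.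

Bookkeeping on the method: the saddle point and the minima on both sides were optimised at B3LYP-D3(BJ)/def2-SVP in the gas phase. Every other level is a single point on those geometries. Convention for these notes: energies are given in electronic energy at B3LYP-D3(BJ)/def2-SVP in the gas phase, unless something else is named, and a barrier is counted from the separated molecules.

Questions to carry through. How high is the barrier at the geometry's own level? What does the dispersion term do to it? What does going to each of the other two levels do to it? And what happens to the reaction energy from level to level?

Shifts before absolute values. Starting with the dispersion term, at B3LYP-D3(BJ)/def2-SVP, in electronic energy, the D3(BJ) dispersion term lowers the barrier, counted from the separated molecules, by 11.6 kcal/mol. Next level in the list: in electronic energy in the gas phase, the change from B3LYP-D3(BJ)/def2-SVP to M06-2X/def2-TZVP//B3LYP-D3(BJ)/def2-SVP raises the barrier, counted from the separated molecules, by 5.8 kcal/mol. And for the remaining one, in electronic energy in the gas phase, the change from B3LYP-D3(BJ)/def2-SVP to ωB97M-V/def2-TZVP//B3LYP-D3(BJ)/def2-SVP raises the barrier, counted from the separated molecules, by 6.6 kcal/mol.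

Now the barriers themselves, same order of levels. The geometry's own level has a barrier in electronic energy above the separated molecules at B3LYP-D3(BJ)/def2-SVP in the gas phase that comes to 15.7 kcal/mol. With the dispersion term left out, the calculation finds a barrier in electronic energy above the separated molecules at B3LYP/def2-SVP//B3LYP-D3(BJ)/def2-SVP in the gas phase that comes to 27.3 kcal/mol. The next single point yields a barrier in electronic energy above the separated molecules at M06-2X/def2-TZVP//B3LYP-D3(BJ)/def2-SVP in the gas phase that comes to 21.5 kcal/mol. From the remaining single point comes a barrier in electronic energy above the separated molecules at ωB97M-V/def2-TZVP//B3LYP-D3(BJ)/def2-SVP in the gas phase that comes to 22.3 kcal/mol.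

Reaction energies, kept apart from the barriers, same order again. At the geometry's own level the step has a reaction energy in electronic energy between the separate, relaxed molecules of the two sides at B3LYP-D3(BJ)/def2-SVP in the gas phase that comes to -45.3 kcal/mol. Leaving the dispersion term out, one gets a reaction energy in electronic energy between the separate, relaxed molecules of the two sides at B3LYP/def2-SVP//B3LYP-D3(BJ)/def2-SVP in the gas phase that comes to -36.2 kcal/mol. Then there is a reaction energy in electronic energy between the separate, relaxed molecules of the two sides at M06-2X/def2-TZVP//B3LYP-D3(BJ)/def2-SVP in the gas phase that comes to -45.1 kcal/mol. The list closes with a reaction energy in electronic energy between the separate, relaxed molecules of the two sides at ωB97M-V/def2-TZVP//B3LYP-D3(BJ)/def2-SVP in the gas phase that comes to -47.1 kcal/mol.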